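Which bonds have to be made and broken in `C[C:2](=O)[O:3]/[CH:5]=[CH:6]\[CH:1]=[N:4]\C1CC1>>C[C:2](=O)[N:4](C1CC1)/[CH:1]=[CH:6]\[CH:5]=[O:3]`?

As drawn, from left to right, this step is a 1,5-shift of an acyl group from oxygen to nitrogen. N4-C2 forms and O3-C2 breaks.

What is the reactant? It is an enol ester and an imine in one chain. C2 is the carbonyl carbon of an acetyl group, bonded to O3, to its own carbonyl oxygen and to a methyl group. O3 sits on C5, and C5 is double-bonded to C6, with O3 and C1 cis across that bond. C6 is joined to C1, and C1 is double-bonded to N4. N4 carries a cyclopropyl group, and C1, C5 and C6 each carry one hydrogen.

What becomes of the chain between O3 and N4? C5-O3 rises to a double bond and C6-C5 drops to a single bond. C1-C6 rises to a double bond and N4-C1 drops to a single bond.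

What is the product? It is an amide and an aldehyde in one chain. N4 is bonded to C2, C1 and the cyclopropyl group, and it carries no hydrogen. C5 and O3 form the aldehyde group at the other end.

The geometries are those optimised in the gas phase, and a solvent model enters by single-point energies on them; barriers are told in electronic energy, at B3LYP-D3(BJ)/def2-SVP; the zero of every barrier is the reactant at its lowest located minimum. The barrier of this step is 14.6 kcal/mol in the gas phase, 14.0 kcal/mol in a conductor-like polarizable continuum model of toluene, a shift of -0.6 kcal/mol with the change of medium. Looking at all 155 counted steps of this class, eight of ten shifts lie from -1.5 kcal/mol to -0.2 kcal/mol, around a median of -0.9 kcal/mol; this step, itself counted, lies within that span. When a further step of the class is taken up, the estimate of the barrier in the conductor-like model of toluene is the value in the gas phase less 0.9 kcal/mol, the margin being 0.7 kcal/mol, the farthest that the span runs from its median; no error of a continuum model is in that margin, only the spread of the shift; with 0.7 kcal/mol of margin on 0.9 kcal/mol, eight cases of ten share the sign of the shift, while its size runs from -1.5 kcal/mol to -0.2 kcal/mol. Worked through for this step, 14.6 kcal/mol less 0.9 kcal/mol equals 13.7 kcal/mol, beside 14.0 kcal/mol computed in the conductor-like model of toluene, and that leaves 0.3 kcal/mol, inside the margin; without the 0.9 kcal/mol of the rule the gap is 0.6 kcal/mol.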